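The question is to follow the step `O=C(c1cc[c:1](-[c:7]2[n:6][o:4][c:2](=O)[o:5]2)s1)C(F)(F)F>>O=C(c1cc[c:1]([N:6]=[C:7]=[O:5])s1)C(F)(F)F.O=[C:2]=[O:4]` from the reactant end of its path to the product end, to name the bonds that change and to say how high the barrier stands.

As drawn, from left to right, this step is a loss of carbon dioxide from a dioxazolone to an isocyanate (the Lossen type).

The reactant end holds `O=C(c1cc[c:1](-[c:7]2[n:6][o:4][c:2](=O)[o:5]2)s1)C(F)(F)F`. Its thiophene ring bears two groups, one on each carbon next to the sulfur: a trifluoroacetyl group and, at C1, the five-membered ring of C7, N6, O4, C2 and O5. Within this ring C7 is double-bonded to N6, N6 is joined to O4, O4 to C2, C2 to O5 and O5 back to C7, and C2 also carries a carbonyl oxygen. C1 is joined to C7 and has no bond to N6.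

Setting this beside the product side shows what has to happen. In `O=C(c1cc[c:1]([N:6]=[C:7]=[O:5])s1)C(F)(F)F` the chain runs from C1 through N6 and C7 to O5, and in `O=[C:2]=[O:4]` C2 holds O4 and its carbonyl oxygen. Three bonds break as drawn: C1-C7, N6-O4 and C2-O5. One bond forms: C1-N6. C1 thus changes partner, from C7 to N6. C7-O5 rises to a double bond, and so does O4-C2. The thiophene ring and the trifluoroacetyl group appear unchanged on both sides. What is open is how high the barrier lies, where the transition state stands on the path, and in what sequence these bonds change.

The terms of the answer come next: energies are given in electronic energy at B3LYP-D3(BJ)/def2-SVP in the gas phase and a barrier is counted from the minimum at the reactant end of the path, unless something else is named. For the bond data, by bond order is meant the Wiberg bond order in the IAO basis.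

Following the path from the reactant end, the atoms to look at in the calculation are N6, O4, C2 and O5: once 26% of the stretch of the path in which the bonds change lies behind, the electronic energy at B3LYP-D3(BJ)/def2-SVP in the gas phase has come to 37.5 kcal/mol above the minimum at the reactant end of the path; C1-N6 measures 2.25 Å (bond order 0.06), C1-C7 measures 1.50 Å (0.95), N6-O4 measures 1.72 Å (0.63), C2-O5 measures 2.02 Å (0.32).

Where does the transition state lie? The transition state lies at 38% of the stretch of the path in which the bonds change. How far have the bond changes come there? Judged by how far the bond changes have come at the transition state, 45% on average (under 40% early, over 60% late), the transition state is central; the per cent of the stretch says where it lies on the way, which is another measure. How high is this saddle point? The calculation gives a barrier of 41.2 kcal/mol at B3LYP-D3(BJ)/def2-SVP in the gas phase, in electronic energy, above the minimum at the reactant end of the path. Beside it stands a barrier of 43.8 kcal/mol at ωB97M-V/def2-TZVP//B3LYP-D3(BJ)/def2-SVP in the gas phase, in electronic energy, above the minimum at the reactant end of the path.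

The atoms to look at now are C1, N6 and C7: once 49% of the stretch of the path in which the bonds change lies behind, the electronic energy at B3LYP-D3(BJ)/def2-SVP in the gas phase has come to 38.4 kcal/mol above the minimum at the reactant end of the path; C1-N6 measures 2.00 Å (bond order 0.32), C1-C7 measures 1.54 Å (0.79), N6-O4 measures 2.10 Å (0.16), C2-O5 measures 2.35 Å (0.07).

The path goes on beyond the point at 49% of that stretch: the energy there is still 85.6 kcal/mol above the minimum at the product end of the path. The calculation assigns the step a -47.2 kcal/mol reaction energy at B3LYP-D3(BJ)/def2-SVP in the gas phase, in electronic energy, between the minima at the two ends of the path.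

Do the bonds change together or one after the other? Along the path N6-O4 changes before C1-N6, and along the path C2-O5 changes before C1-C7. For the other two pairs, along the path N6-O4 changes before C1-C7, and along the path C1-N6 lags behind C2-O5. Along the path the bonds change in one stage.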